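`C/[CH:4]=[N+:7](/C)[O-:5].[CH:3]#[CH:8]>>C[C@@H:4]1[N:7](C)[O:5][CH:8]=[CH:3]1`

`C=C/[CH:4]=[N+:7](/C)[O-:5].[CH:3]#[CH:8]>>C=C[C@@H:4]1[N:7](C)[O:5][CH:8]=[CH:3]1`

Each of the two reactions drawn here, read from left to right, is a 1,3-dipolar cycloaddition of a nitrone to an alkyne.

The single change: C4 carries a methyl group in the methyl member and a vinyl group in the vinyl member. Note to self: the methyl group on N7 is a separate one, present in both. The changed group sits directly on C4, a reacting atom that gains a bond. The rest is shared. Each nitrone is an open chain with C4 double-bonded to N7; N7 carries the positive charge and is also bonded to O5, which carries the negative charge. The alkyne partner is the bare two-carbon unit, C3 triple-bonded to C8. Two bonds form: C4-C3 and O5-C8. As drawn, no bond breaks. C4-N7 drops to a single bond, and C3-C8 drops to a double bond. Each product is a neutral ring of five atoms, C3, C4, N7, O5 and C8, with the changed group still on C4.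

The barriers are told at B3LYP-D3(BJ)/def2-SVP, in the gas phase, all of them; no lower barrier is named where the two lie within 1.0 kcal/mol; either member's barrier starts from the separated molecules; both kinds of energy are asked on one set of geometries, optimised at B3LYP-D3(BJ)/def2-SVP, with the harmonic frequencies from there; the zero-point-corrected energy is the electronic energy plus the zero-point energy of the harmonic vibrations.

In electronic energy one finds a barrier of 9.6 kcal/mol for the methyl member and of 11.3 kcal/mol for the vinyl member; between the two lies a gap of 1.7 kcal/mol, the methyl member being the lower.

In the zero-point-corrected energy the calculation gives 11.1 kcal/mol for the methyl member and 12.5 kcal/mol for the vinyl member, a gap of 1.4 kcal/mol with the methyl member as the lower.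

The barriers move by +1.5 kcal/mol for the methyl member and by +1.2 kcal/mol for the vinyl member between electronic energy and the zero-point-corrected energy; the gap, the vinyl member's barrier less the methyl member's, goes from +1.7 kcal/mol to +1.4 kcal/mol: a move of 0.3 kcal/mol.

Taking the counted pairs of the class together, 266 pairs of 274 reactions, by size, the median move is 1.2 kcal/mol for a barrier and 0.1 kcal/mol for a gap, and eight gaps of ten move by 0.3 kcal/mol or less; of the 183 pairs whose gap is called in electronic energy, the order is kept in the zero-point-corrected energy by 178, turned round by none and too close to call for 5; the count holds this pair too.

When a further pair of the class is taken up, the estimate of the gap in the zero-point-corrected energy is the gap in electronic energy, to within 0.3 kcal/mol in eight cases of ten; a barrier by itself moves by 1.2 kcal/mol in the median, at least twice as far as a gap (0.1 kcal/mol); what is counted is how the change of the kind of energy carries through a pair, not the error of the harmonic treatment.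

The gap of this pair moves by 0.3 kcal/mol, which lies within the 0.3 kcal/mol of eight in ten; the methyl member has the lower barrier in electronic energy and in the zero-point-corrected energy alike: the order holds.

How often such an estimate holds was counted on some computed cases of the class; for further cases it may hold less often.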